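In `C[C:4]#[C:1]C.N#CC[S:2][OH:7]>>C/[CH:4]=[C:1](\C)[S@@:2](CC#N)=[O:7]`, the two alkyne carbons, C1 and C4, each carry one methyl group. Partner A is `C[C:4]#[C:1]C`, which bears C1 and C4, and partner B is `N#CC[S:2][OH:7]`, which bears S2, H7 and O7. On partner B, S2 carries O7 and a methylene group that ends in the cyano group, and O7 carries H7.

As drawn, from left to right, this step is a syn addition of a sulfenic acid to an alkyne over five centres, giving the vinyl sulfoxide.

Which bonds have to change? In the product, C4 keeps its methyl group and carries the former H7, while C1 keeps its methyl group and carries S2. C4-H7 forms, C1-S2 forms and O7-H7 breaks. The carbon-carbon triple bond of partner A is drawn as a double bond in the product, and O7 remains on S2, with S2-O7 going from a single to a double bond.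

Do these changes happen in one stretch of the path, or does one of them come first? The path has a single stage, and along the path O7-H7 and C4-H7 change together.

How long are the three bonds at the saddle point? The optimised structure has C4-H7 at 1.36 Å and C1-S2 at 2.46 Å and O7-H7 at 1.23 Å at the transition state.

How far has each bond come there? In what comes next, charges are IAO charges and bond orders are Wiberg bond orders in the IAO basis, at B3LYP-D3(BJ)/def2-SVP. For the hydrogen in transit, C4-H7 has made 44% of its change in bond order at the transition state, and O7-H7 has made 45% of its change in bond order. At the transition state, O7-H7 and C4-H7 are about equally far along. At the other new bond, C1-S2 has made 37% of its change in bond order at the transition state. Where, then, does the saddle point lie between the two ends? On average the three forming and breaking bonds stand at 42% of their change in bond order, and the saddle point is central.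

Which partner gives electrons to the other? The frontier orbitals offer one answer: the gap from the HOMO of partner B to the LUMO of partner A at B3LYP-D3(BJ)/def2-SVP, 8.5 eV, is larger than the gap from the HOMO of partner A to the LUMO of partner B at B3LYP-D3(BJ)/def2-SVP, 5.9 eV. The charges offer another: partner B has given up 0.03 e of charge at the transition state, and partner A has taken up 0.03 e of charge at the transition state.

How high is the climb to this saddle point? The setting, unless another is named: electronic energy, ωB97M-V/def2-TZVP//B3LYP-D3(BJ)/def2-SVP, the gas phase, with a barrier measured from the complex of the two partners. The calculation gives a 26.5 kcal/mol barrier above the complex of the two partners, in electronic energy at ωB97M-V/def2-TZVP//B3LYP-D3(BJ)/def2-SVP in the gas phase.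

What does it cost to bend each partner into its shape at the saddle point? Here the electronic distortion energy of partner B at B3LYP-D3(BJ)/def2-SVP in the gas phase, 28.3 kcal/mol, is larger than that of partner A, 18.5 kcal/mol. Against that cost stands an electronic interaction energy of -34.6 kcal/mol between the two distorted partners at the transition state at B3LYP-D3(BJ)/def2-SVP in the gas phase.

Where does the step end? The path closes at the vinyl sulfoxide, with a reaction energy that comes to -18.3 kcal/mol between the minima at the two ends of the path, in electronic energy at ωB97M-V/def2-TZVP//B3LYP-D3(BJ)/def2-SVP in the gas phase.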